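`CC(C)O[C:2](=[O:9])[CH:3]=[C:6]=[O:7].CO[C:1]#[CH:5]>>CO[c:1]1[o:9][c:2](OC(C)C)[cH:3][c:6](=[O:7])[cH:5]1`

`Fc1c(F)c(F)c([C:2]([CH:3]=[C:6]=[O:7])=[O:9])c(F)c1F.CO[C:1]#[CH:5]>>CO[c:1]1[o:9][c:2](-c2c(F)c(F)c(F)c(F)c2F)[cH:3][c:6](=[O:7])[cH:5]1`

The pair shown is made of two reactions of a single class: from left to right as drawn, a [4+2] cycloaddition of an alpha-oxoketene with an alkyne to a 4H-pyran-4-one each time.

The isopropoxy member and the pentafluorophenyl member have the same alkyne on the left-hand side, `[CH:5]#[C:1]OC`, with a methoxy group on C1 and a hydrogen on C5. Its partner in each case is an open chain of O9, C2, C3, C6 and O7: O9 is double-bonded to C2, C3 carries a hydrogen and is double-bonded to C6, and C6 is double-bonded to O7. The right-hand side of each member is a single molecule with a six-membered ring that holds one oxygen. The ring is made up of C1, O9, C2, C3, C6 and C5, in that sequence, and O7 stands outside it as the carbonyl oxygen on C6.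

Two bonds are new on the right-hand side, O9-C1 and C6-C5, and these close the ring. No link between two atoms of the left-hand side is gone. O9-C2 drops to a single bond, C3-C6 drops to a single bond, C2-C3 rises to a double bond, and the triple bond C1-C5 is a double bond on the right-hand side.

The one group that is changed stands on C2: an isopropoxy group, attached through its oxygen, in the isopropoxy member, and a pentafluorophenyl ring, attached through a ring carbon, in the pentafluorophenyl member. On the left-hand side it stands directly on C2, an atom whose bonds change, and C2 is bonded to O9 and C3. On the right-hand side it stands on that same atom, now a ring atom between O9 and C3.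

Either member's reaction energy is a difference between the separate, relaxed molecules of the two sides: right-hand side less left-hand side; the four numbers rest on the structures optimised at B3LYP-D3(BJ)/def2-SVP; a difference of 1.0 kcal/mol or less is too close to call; above that, the lower reaction energy is the more negative or less positive one; only the level changes; the reaction energies stay electronic and in the gas phase.

Taken at B3LYP-D3(BJ)/def2-SVP, the reaction energy is -60.1 kcal/mol in the isopropoxy member's case and -75.9 kcal/mol in the pentafluorophenyl member's; the pentafluorophenyl member's reaction energy is the lower of the two, by 15.8 kcal/mol.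

At B3LYP-D3(BJ)/def2-TZVP the reaction energy of the isopropoxy member is -53.1 kcal/mol and that of the pentafluorophenyl member -68.9 kcal/mol, so that the pentafluorophenyl member lies 15.8 kcal/mol lower.

Run the pentafluorophenyl member's reaction forwards and the isopropoxy member's backwards, on paper: the energy of that exchange is the pentafluorophenyl member's reaction energy less the isopropoxy member's.

On going from B3LYP-D3(BJ)/def2-SVP to B3LYP-D3(BJ)/def2-TZVP the reaction energy of the isopropoxy member shifts by +7.0 kcal/mol, the one of the pentafluorophenyl member by +7.0 kcal/mol; the difference is -15.8 kcal/mol both times: unchanged to the tenth.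

For 333 pairs from 229 reactions of the class, a pair's difference changes by a median of 0.3 kcal/mol, against 7.8 kcal/mol for a reaction energy alone, both as sizes; in eight pairs out of ten the change is 0.7 kcal/mol or less; 217 pairs can be ranked at B3LYP-D3(BJ)/def2-SVP, and at B3LYP-D3(BJ)/def2-TZVP the ranking is unchanged in 210, reversed in none and lost, as too close, in 7; this pair is part of that count.

Looking ahead to the next pair of this class, take the difference as it stands at B3LYP-D3(BJ)/def2-SVP and use that value at B3LYP-D3(BJ)/def2-TZVP: eight pairs out of ten stay within 0.7 kcal/mol; in 210 of the 217 ranked pairs the lower member stays the same; single reaction energies are shifted at least twice as much, 7.8 kcal/mol against 0.3 kcal/mol in the median; whether either level is right in itself, these counts do not say.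

In this pair the difference is the same to the tenth at both settings, within the rule's 0.7 kcal/mol; at B3LYP-D3(BJ)/def2-SVP as at B3LYP-D3(BJ)/def2-TZVP, the lower reaction energy belongs to the pentafluorophenyl member.

How often such an estimate holds was counted on some computed cases of the class; for further cases it may hold less often.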